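The reaction as drawn is `O=C(O)[C:1]1CCC2(CCCCCC2)C1.O=S(=O)(c1ccccc1)[CH:7]=[CH2:5]>>O=C(O)[C@@:1]1([CH2:5][CH:7]S(=O)(=O)c2ccccc2)CCC2(CCCCCC2)C1`. What sits on the reacting atoms? C1 is the radical carbon of the substrate; it bears the carboxylic acid group and two ring methylene groups. The skeleton of the substrate is a five-membered ring and a seven-membered ring that share one carbon. In the phenyl vinyl sulfone, C7 bears the phenylsulfonyl group and C5 is the methylene end of the double bond.

In kind, the step is an addition of a carbon radical to an alkene with an acceptor group.

Which bonds have to change? C1-C5 forms, joining the radical carbon to the methylene end, and C5-C7 becomes a single bond. In the product C7 carries the phenylsulfonyl group and the unpaired electron, while C1 has four carbon neighbours.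

How far apart are the two reacting carbons at the saddle point, and how much of the double bond remains there? The transition state has a C1-C5 separation of 2.16 Å at the transition state alongside C5-C7 measuring 1.36 Å in the transition structure.

What do these two bonds measure on either side of that picture? The alkene has C5-C7 at 1.32 Å at the path's reactant end. The new bond and its neighbour come out with C1-C5 measuring 1.56 Å at the path's product end and C5-C7 measuring 1.48 Å at the path's end.

What is the barrier, and where does the step come out in energy?

Gas-phase free energy (298 K and 1 atm, low modes after Grimme) is meant, measured from the complex of both partners. Both energies and geometries rest on the neural network potential OrbMol v2. The step has an 18.4 kcal/mol barrier. It closes with a reaction energy that comes to -1.2 kcal/mol between the path's two minima. The start is one located arrangement of the partners, in one conformer, which need not be the lowest. The potential was trained to match ωB97M-V with def2-TZVPD. Not drawn is a hydrogen bond at the start, from a hydroxyl hydrogen of the substrate to a sulfonyl oxygen of the phenyl vinyl sulfone.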